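I read the drawing: `FC(F)(F)[C:3]1=[N:2][C@@H:1](Oc2ccccc2)[CH2:7]1>>FC(F)(F)[C:3](/[N:2]=[CH:1]\Oc1ccccc1)=[CH2:7]`. C1 carries a phenoxy group and one hydrogen. C3 carries the trifluoromethyl group. N2 links C1 and C3, and C7, a methylene, links them on the other side. The reactant ring has four members.

Now I follow the bonds. C7-C1 breaks. N2-C1 rises to a double bond. C7-C3 rises to a double bond. C3-N2 drops to a single bond. The ring is gone and an open chain remains, with the phenoxy group still on C1 and the trifluoromethyl group still on C3.

As drawn, from left to right, this step is a four-electron ring opening of a 1-azetine.

I want a height now. How high is the saddle point above the reactant? What happens to that height when I go from one kind of energy to another? What happens when I keep the geometries and swap the level? What does a continuum solvent do to it?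

I fix my convention before I quote anything. What follows is electronic energy at ωB97M-V/def2-TZVP on geometries from B3LYP-D3(BJ)/def2-SVP in the gas phase wherever nothing else is named, with each barrier counted from the reactant at its lowest located minimum.

In the calculation, the step faces a 41.0 kcal/mol barrier in electronic energy above the reactant at its lowest located minimum at ωB97M-V/def2-TZVP//B3LYP-D3(BJ)/def2-SVP in the gas phase.

I bring in the zero-point term. The step now faces a 39.1 kcal/mol barrier in electronic energy with zero-point energy above the reactant at its lowest located minimum at ωB97M-V/def2-TZVP//B3LYP-D3(BJ)/def2-SVP in the gas phase.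

Next I write a 39.0 kcal/mol barrier in enthalpy above the reactant at its lowest located minimum at ωB97M-V/def2-TZVP//B3LYP-D3(BJ)/def2-SVP in the gas phase.

Then I write a 39.2 kcal/mol barrier in free energy (harmonic, 1 atm) above the reactant at its lowest located minimum at ωB97M-V/def2-TZVP//B3LYP-D3(BJ)/def2-SVP in the gas phase.

With the other standard state I have a 39.2 kcal/mol barrier in free energy (harmonic, 1 M) above the reactant at its lowest located minimum at ωB97M-V/def2-TZVP//B3LYP-D3(BJ)/def2-SVP in the gas phase.

Now the soft vibrations. The treatment of low modes after Grimme gives each vibration an entropy between that of a harmonic oscillator and that of a free rotor, nearer the rotor the softer the vibration, and it leaves zero-point energy and enthalpy harmonic.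

With that treatment I have a 39.4 kcal/mol barrier in free energy (low modes after Grimme, 1 atm) above the reactant at its lowest located minimum at ωB97M-V/def2-TZVP//B3LYP-D3(BJ)/def2-SVP in the gas phase.

On the other standard state I have a 39.4 kcal/mol barrier in free energy (low modes after Grimme, 1 M) above the reactant at its lowest located minimum at ωB97M-V/def2-TZVP//B3LYP-D3(BJ)/def2-SVP in the gas phase.

Now I hold the structures and swap the level. Keeping the structures of the saddle point and of the minima on both sides as B3LYP-D3(BJ)/def2-SVP gave them, the barrier in electronic energy above the reactant at its lowest located minimum in the gas phase is 36.8 kcal/mol at B3LYP-D3(BJ)/def2-SVP, 41.0 kcal/mol at B3LYP/6-31G(d), 41.1 kcal/mol at M06-2X/def2-TZVP, 42.4 kcal/mol at ωB97X-D/def2-TZVP and 41.0 kcal/mol at ωB97M-V/def2-TZVP.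

I set each one against the level of the geometry. In electronic energy in the gas phase, the change from B3LYP-D3(BJ)/def2-SVP to B3LYP/6-31G(d)//B3LYP-D3(BJ)/def2-SVP raises the barrier, counted from the reactant at its lowest located minimum, by 4.2 kcal/mol.

Next, in electronic energy in the gas phase, the change from B3LYP-D3(BJ)/def2-SVP to M06-2X/def2-TZVP//B3LYP-D3(BJ)/def2-SVP raises the barrier, counted from the reactant at its lowest located minimum, by 4.3 kcal/mol.

And in electronic energy in the gas phase, the change from B3LYP-D3(BJ)/def2-SVP to ωB97X-D/def2-TZVP//B3LYP-D3(BJ)/def2-SVP raises the barrier, counted from the reactant at its lowest located minimum, by 5.6 kcal/mol.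

The continuum solvents come now. Going from the gas phase to a conductor-like polarizable continuum model of acetonitrile at B3LYP-D3(BJ)/def2-SVP, in electronic energy, moves the barrier, counted from the reactant at its lowest located minimum, by 0.6 kcal/mol, which counts as about the same.

I stay with that solvent and swap the model. Going from the gas phase to the SMD (solvation model based on density) continuum model of acetonitrile at B3LYP-D3(BJ)/def2-SVP, in electronic energy, raises the barrier, counted from the reactant at its lowest located minimum, by 1.7 kcal/mol.

I take the other solvent, with the same two models. Going from the gas phase to a conductor-like polarizable continuum model of toluene at B3LYP-D3(BJ)/def2-SVP, in electronic energy, moves the barrier, counted from the reactant at its lowest located minimum, by 0.3 kcal/mol, which counts as about the same.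

Then going from the gas phase to the SMD (solvation model based on density) continuum model of toluene at B3LYP-D3(BJ)/def2-SVP, in electronic energy, raises the barrier, counted from the reactant at its lowest located minimum, by 1.3 kcal/mol.

Where does the step lead?

The step has a reaction energy of -8.4 kcal/mol in electronic energy between the minima at the two ends of the path at ωB97M-V/def2-TZVP//B3LYP-D3(BJ)/def2-SVP in the gas phase.

It also has a reaction energy of -14.3 kcal/mol in electronic energy between the minima at the two ends of the path at B3LYP-D3(BJ)/def2-SVP in the gas phase.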